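A: Begin with what the forecaster could see. It had the drawn reactant `[CH2:4]=[CH:1]O[CH2:6][C:2](C)(N)[NH2:8]`, the two products `[H]/N=C(\C)N` and `CC1CO1`, and the list of bonds that change. It had no number from any calculation.

B: What do the drawings alone say?

A: In the reactant, C2 carries a methyl group, two amino groups and the methylene C6. C6 is joined through the ether oxygen to the vinyl carbon C1, and C1 is double-bonded to C4. H8 sits on N8. In the step C4-H8 forms and C1-C6 forms, while H8-N8 breaks and C6-C2 breaks. C1 and C6 already share the oxygen, so a three-membered ring closes in the product.

B: And the reacting atoms?

A: H8, N8, C2, C6, C1 and C4 make a ring of six atoms at the saddle point.

B: How did the forecaster get from there to a barrier?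

A: The forecaster reasoned that the change of the diamine carbon into an amidine carbon should weaken the carbon-carbon bond at C2. It thought that the nitrogen lone pair would push in as that bond leaves. Against this, the forecaster argued that building the small ring and breaking a carbon-carbon single bond in a neutral molecule should be costly. The forecaster judged that C1 would be a reluctant partner for an incoming carbon. It therefore expected a barrier above that of ordinary ene reactions of heteroatoms but below a plain homolysis.

B: And the geometry?

A: The forecaster pictured the hydrogen roughly midway between N8 and C4. It expected C6-C2 to be already much stretched, because it thought the loosening would be cheap. With the hydrogen midway, the carbon bond along and the small ring still open, the forecaster concluded that the transition state would be central.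

B: Then the geometry comes next. Where is the hydrogen?

A: The optimised saddle point has C4-H8 measuring 1.78 Å at the transition state, beside H8-N8 measuring 1.09 Å. The forecast of 1.40 Å for C4-H8 came out 0.38 Å too short.

B: What of the carbon-carbon bond that goes?

A: It starts with C6-C2 measuring 1.55 Å at the reactant end of the path, and the saddle point shows C6-C2 measuring 2.36 Å at the transition state. On that distance, the forecast of 2.15 Å for C6-C2 came out 0.21 Å too short.

B: Lengths are one measure. How far have the bonds come in bond order?

A: A convention is needed here: by bond order is meant the Wiberg bond order in the IAO basis, by charge the IAO charge, at B3LYP-D3(BJ)/def2-SVP. On that scale C6-C2 stands at 70% of its change in bond order at the transition state, and C1-C6 stands at 52% of its change in bond order. For the hydrogen pair, H8-N8 stands at 21% of its change in bond order, and C4-H8 stands at 18% of its change in bond order.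

B: And over all four?

A: In the calculation the four forming and breaking bonds have made 40% of their change in bond order on average. As to the place of the saddle point, the blind forecast that the transition state would be central holds: this is a central transition state.

B: That leaves the height. Under which convention?

A: For the energies, the level is ωB97M-V/def2-TZVP//B3LYP-D3(BJ)/def2-SVP in the gas phase and the energies are given in electronic energy, unless something else is named; a barrier is counted from the minimum at the reactant end of the path. The climb from the reactant minimum comes out as a barrier in electronic energy above the minimum at the reactant end of the path at ωB97M-V/def2-TZVP//B3LYP-D3(BJ)/def2-SVP in the gas phase that comes to 72.7 kcal/mol.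

B: And set against that?

A: The blind forecast of 52.0 kcal/mol for the barrier in electronic energy above the minimum at the reactant end of the path at ωB97M-V/def2-TZVP//B3LYP-D3(BJ)/def2-SVP in the gas phase came out 20.7 kcal/mol too low.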